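In `[cH:7]1[cH:3][n:11][n:5][cH:2][n:10]1.N#CC[CH:8]=[CH2:9]>>N#CC[C@H:8]1[C@@H:2]2[N:5]=[N:11][C@@H:3]([CH:7]=[N:10]2)[CH2:9]1`, C2 and C3 of the six-membered azine ring each carry one hydrogen; C2 stands between N5 and N10, and C3 stands between N11 and C7. Along either path round the ring, C2 and C3 lie three bonds apart. On the alkene, C8 carries a cyanomethyl group and C9 is a methylene end. Two bonds form, C3-C9 and C2-C8. C9-C8 drops to a single bond, and so do C3-N11, N5-C2, C7-C3 and C2-N10, while N11-N5 rises to a double bond and C7-N10 rises to a double bond. In the product, C2 and C3 each have four single bonds and are linked by three bridges: C8 and C9, N5 and N11, and N10 and C7. As drawn, from left to right, this step is a Diels-Alder reaction of an azine with an alkene or allene.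

The saddle point and the minima on both sides were optimised at B3LYP-D3(BJ)/def2-SVP, and every other level is a single point on those geometries. How high is the barrier to this step? What value does each of the other levels assign to it, and what does the reaction energy come to at each? What follows is electronic energy at B3LYP-D3(BJ)/def2-SVP in the gas phase, with each barrier counted from the separated molecules, wherever nothing else is named. The geometry's own level assigns the step a barrier of 16.9 kcal/mol in electronic energy above the separated molecules at B3LYP-D3(BJ)/def2-SVP in the gas phase. The first single point yields a barrier of 20.3 kcal/mol in electronic energy above the separated molecules at B3LYP-D3(BJ)/def2-TZVP//B3LYP-D3(BJ)/def2-SVP in the gas phase. The next level brings a barrier of 16.5 kcal/mol in electronic energy above the separated molecules at M06-2X/6-31G(d)//B3LYP-D3(BJ)/def2-SVP in the gas phase. The same method with another basis set delivers a barrier of 17.9 kcal/mol in electronic energy above the separated molecules at M06-2X/6-311+G(d,p)//B3LYP-D3(BJ)/def2-SVP in the gas phase. The last single point comes to a barrier of 22.7 kcal/mol in electronic energy above the separated molecules at ωB97X-D/def2-TZVP//B3LYP-D3(BJ)/def2-SVP in the gas phase.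

Now the product side of the step. The geometry's own level assigns a -16.4 kcal/mol reaction energy in electronic energy between the separate, relaxed molecules of the two sides at B3LYP-D3(BJ)/def2-SVP in the gas phase. The first single point yields a -11.3 kcal/mol reaction energy in electronic energy between the separate, relaxed molecules of the two sides at B3LYP-D3(BJ)/def2-TZVP//B3LYP-D3(BJ)/def2-SVP in the gas phase. The next level brings a -22.9 kcal/mol reaction energy in electronic energy between the separate, relaxed molecules of the two sides at M06-2X/6-31G(d)//B3LYP-D3(BJ)/def2-SVP in the gas phase. The same method with another basis set delivers a -20.1 kcal/mol reaction energy in electronic energy between the separate, relaxed molecules of the two sides at M06-2X/6-311+G(d,p)//B3LYP-D3(BJ)/def2-SVP in the gas phase. The last single point comes to a -17.5 kcal/mol reaction energy in electronic energy between the separate, relaxed molecules of the two sides at ωB97X-D/def2-TZVP//B3LYP-D3(BJ)/def2-SVP in the gas phase.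

What separates each single-point barrier from the one at the geometry's own level? Taking the levels in the same sequence, going from B3LYP-D3(BJ)/def2-SVP to B3LYP-D3(BJ)/def2-TZVP//B3LYP-D3(BJ)/def2-SVP, in electronic energy in the gas phase, raises the barrier, counted from the separated molecules, by 3.4 kcal/mol. For the next level, going from B3LYP-D3(BJ)/def2-SVP to M06-2X/6-31G(d)//B3LYP-D3(BJ)/def2-SVP, in electronic energy in the gas phase, moves the barrier, counted from the separated molecules, by 0.4 kcal/mol: the two values count as about the same. With the other basis set, going from B3LYP-D3(BJ)/def2-SVP to M06-2X/6-311+G(d,p)//B3LYP-D3(BJ)/def2-SVP, in electronic energy in the gas phase, moves the barrier, counted from the separated molecules, by 1.0 kcal/mol: the two values count as about the same. Finally, going from B3LYP-D3(BJ)/def2-SVP to ωB97X-D/def2-TZVP//B3LYP-D3(BJ)/def2-SVP, in electronic energy in the gas phase, raises the barrier, counted from the separated molecules, by 5.8 kcal/mol.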